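I start from what is drawn in `c1cc([C@H:5]([CH:1]=[CH2:6])[O:3][C:9]#[N:8])co1`. C5 is the busy atom. It carries a furan ring, a five-membered ring with one oxygen, attached through a ring carbon. It carries a vinyl group, C1 double-bonded to the terminal methylene C6. And it carries O3, which leads on to the cyano carbon C9 and the terminal nitrogen N8. So C5 is allylic and bound to a cyanate oxygen.

Now the product, `c1cc(/[CH:5]=[CH:1]/[CH2:6][N:8]=[C:9]=[O:3])co1`. N8 sits on C6. O3 has left C5. I go through the bonds one at a time. N8-C6 forms. O3-C5 breaks. C5-C1 rises to a double bond. C1-C6 drops to a single bond. C9-O3 rises to a double bond. N8-C9, drawn triple in the cyanate, is drawn double in the isocyanate. The new double bond between C5 and C1 now stands next to the furan ring.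

I count the atoms that take part: C5, C1, C6, N8, C9, O3. At the saddle point the reacting atoms form a ring of six atoms. The chain closes on itself, one end lets go, the other end takes hold.

The saddle point and the minima on both sides were optimised at B3LYP-D3(BJ)/def2-SVP. The other levels are single points on those geometries. That leaves me with questions. How high is the barrier at the geometry's own level? What does each other level give for the same saddle point? Which way does each shift go, and by how much?

I need a convention before any energy: barriers are counted from the reactant at its lowest located minimum; unless something else is named they are given in electronic energy, in the gas phase, at B3LYP-D3(BJ)/def2-SVP.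

I take the barriers now, level by level. In the calculation, the barrier in electronic energy above the reactant at its lowest located minimum in the gas phase, always with the saddle point and the minima on both sides as optimised at B3LYP-D3(BJ)/def2-SVP, comes to 9.1 kcal/mol at B3LYP-D3(BJ)/def2-SVP, 8.5 kcal/mol at B3LYP/6-31G(d), 6.2 kcal/mol at B3LYP-D3(BJ)/def2-TZVP and 10.3 kcal/mol at PBE0-D3(BJ)/def2-TZVP.

Next I ask what lies on the product side. At the geometry's own level the step has a reaction energy in electronic energy between the separate, relaxed molecules of the two sides at B3LYP-D3(BJ)/def2-SVP in the gas phase that comes to -35.1 kcal/mol. The second level on my list yields a reaction energy in electronic energy between the separate, relaxed molecules of the two sides at B3LYP/6-31G(d)//B3LYP-D3(BJ)/def2-SVP in the gas phase that comes to -33.8 kcal/mol. The third yields a reaction energy in electronic energy between the separate, relaxed molecules of the two sides at B3LYP-D3(BJ)/def2-TZVP//B3LYP-D3(BJ)/def2-SVP in the gas phase that comes to -33.2 kcal/mol. The fourth yields a reaction energy in electronic energy between the separate, relaxed molecules of the two sides at PBE0-D3(BJ)/def2-TZVP//B3LYP-D3(BJ)/def2-SVP in the gas phase that comes to -35.1 kcal/mol.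

Now the shifts against the geometry's own level, in the same order. To begin, going from B3LYP-D3(BJ)/def2-SVP to B3LYP/6-31G(d)//B3LYP-D3(BJ)/def2-SVP, in electronic energy in the gas phase, moves the barrier, counted from the reactant at its lowest located minimum, by 0.6 kcal/mol, which counts as about the same. Then, going from B3LYP-D3(BJ)/def2-SVP to B3LYP-D3(BJ)/def2-TZVP//B3LYP-D3(BJ)/def2-SVP, in electronic energy in the gas phase, lowers the barrier, counted from the reactant at its lowest located minimum, by 2.8 kcal/mol. And to finish, going from B3LYP-D3(BJ)/def2-SVP to PBE0-D3(BJ)/def2-TZVP//B3LYP-D3(BJ)/def2-SVP, in electronic energy in the gas phase, raises the barrier, counted from the reactant at its lowest located minimum, by 1.2 kcal/mol.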